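Bonds to keep track of in `[CH3:8][OH:4].C[C:6](C)=[N:1]c1ccc(Br)cc1>>[CH2:8]=[O:4].C[CH:6](C)[NH:1]c1ccc(Br)cc1`: H8-C6 and H4-N1 form, H8-C8 and O4-H4 break. The step drawn here, read from left to right, is an uncatalysed transfer of two hydrogens from an alcohol to an imine.

Reading the drawing, for later me. C8 carries O4 and three hydrogens, H8 among them, and H4 sits on O4. C6 carries two methyl groups and is double-bonded to N1, and N1 carries the bromophenyl ring. So H8 passes from carbon to carbon, C8 to C6, and H4 passes from oxygen to nitrogen, O4 to N1. C8-O4 rises to a double bond and C6-N1 drops to a single bond. The alcohol side ends as `C=O` and the imine side as `CC(C)Nc1ccc(Br)cc1`. The ring and its bromine are bystanders as drawn: no bond to them changes.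

The saddle point and the minima on both sides were optimised at B3LYP-D3(BJ)/def2-SVP, and every other level here is a single point on those geometries. Open for me: how high is this barrier at each level, how far does the number differ from level to level, and what does each level give for the balance between the two sides? The level is B3LYP-D3(BJ)/def2-SVP in the gas phase and the energies are given in electronic energy, unless something else is named; a barrier is counted from the separated molecules.

Shifts go down in my notes ahead of the barriers, one level at a time. Same functional name, new basis set: going from B3LYP-D3(BJ)/def2-SVP to B3LYP-D3(BJ)/def2-TZVP//B3LYP-D3(BJ)/def2-SVP, in electronic energy in the gas phase, raises the barrier, counted from the separated molecules, by 6.6 kcal/mol. New functional name and new basis set: going from B3LYP-D3(BJ)/def2-SVP to M06-2X/6-31G(d)//B3LYP-D3(BJ)/def2-SVP, in electronic energy in the gas phase, raises the barrier, counted from the separated molecules, by 8.5 kcal/mol. Another functional name, on the basis set of the first shift: going from B3LYP-D3(BJ)/def2-SVP to ωB97X-D/def2-TZVP//B3LYP-D3(BJ)/def2-SVP, in electronic energy in the gas phase, raises the barrier, counted from the separated molecules, by 10.1 kcal/mol.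

Now the barriers themselves, in that same order, with the geometry's own level at the front: the barrier in electronic energy above the separated molecules in the gas phase, always with the saddle point and the minima on both sides as optimised at B3LYP-D3(BJ)/def2-SVP, comes to 19.0 kcal/mol at B3LYP-D3(BJ)/def2-SVP, 25.7 kcal/mol at B3LYP-D3(BJ)/def2-TZVP, 27.5 kcal/mol at M06-2X/6-31G(d) and 29.1 kcal/mol at ωB97X-D/def2-TZVP.

Next, the two sides of the drawn step, level by level in the same order. The calculation opens with a reaction energy of -2.6 kcal/mol in electronic energy between the separate, relaxed molecules of the two sides at B3LYP-D3(BJ)/def2-SVP in the gas phase. Next stands a reaction energy of 0.9 kcal/mol in electronic energy between the separate, relaxed molecules of the two sides at B3LYP-D3(BJ)/def2-TZVP//B3LYP-D3(BJ)/def2-SVP in the gas phase. Then comes a reaction energy of -1.0 kcal/mol in electronic energy between the separate, relaxed molecules of the two sides at M06-2X/6-31G(d)//B3LYP-D3(BJ)/def2-SVP in the gas phase. Closing the set is a reaction energy of -0.8 kcal/mol in electronic energy between the separate, relaxed molecules of the two sides at ωB97X-D/def2-TZVP//B3LYP-D3(BJ)/def2-SVP in the gas phase.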